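In `N[C:9](=O)[O:5]O.C/[CH:2]=[CH:3]/C>>C[C@H:2]([C:9](N)=O)[C@H:3](C)[O:5]O`, how are C2-C9 and C3-O5 made and C9-O5 broken, and how high is the barrier of that step?

Sorted by what happens to the bonds, this step stands with steps that start from two molecules, from a public data set, recomputed at one level, in which likewise a carbon-carbon bond forms, a carbon-oxygen bond forms, a carbon-oxygen bond breaks and a carbon-carbon double bond becomes a single bond. The class takes in which changing bonds share an atom and leaves out all else in a structure; in size the members go up to 10 non-hydrogen atoms.

The two bonds to make are C2-C9 and C3-O5, and the bond to break is C9-O5. C3-C2 drops to a single bond in the same step. One molecule, `N[C:9](=O)[O:5]O`, is built around C9, a carbonyl carbon that bears an amino group and O5. O5 in turn carries a hydroxyl group through an oxygen-oxygen bond. The other molecule, `C/[CH:2]=[CH:3]/C`, is an alkene drawn trans: C2 and C3 are joined by the double bond, and each of them bears one hydrogen and one methyl group. No atom in either structure carries a formal charge. At the saddle point C2, C3, O5 and C9 form a ring of four atoms. The drawn reaction is an addition: one product, `C[C@H:3]([O:5]O)[C@H:2](C)[C:9](N)=O`, holds every atom of the two reactants. In it C2 bears a hydrogen, a methyl group and C9, now the carbon of a primary amide group. C3 bears a hydrogen, a methyl group and O5, now the inner oxygen of a hydroperoxide group. C2 and C3 are both stereocentres as drawn.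

In this class two molecules meet at the saddle point; its barriers here are measured from the separated molecules, at B3LYP-D3(BJ)/def2-SVP, on that level's own geometries and harmonic frequencies, each gas ideal at 1 atm, 298.15 K. To the electronic barrier are added the changes in zero-point energy and thermal enthalpy and the entropy term, which is minus the temperature times the change in entropy. This step's barrier: 49.4 kcal/mol in electronic energy, 62.4 kcal/mol in free energy; the correction is +13.0 kcal/mol. Taken alone the entropy term amounts to +13.1 kcal/mol; joining two freely moving molecules into one unit at the saddle point trades translation and rotation for vibration. Four in five of 170 counted steps of the class show a correction from +9.8 kcal/mol to +14.2 kcal/mol, median +12.6 kcal/mol; this step's correction lies inside that range. With only the electronic barrier of a further step in hand: add 12.6 kcal/mol, keep 2.8 kcal/mol as margin; at least four of five counted steps lay inside. For this step the sum is 62.0 kcal/mol, the computed barrier 62.4 kcal/mol: a gap of 0.4 kcal/mol, inside the margin.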